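`C[Si](C)(C)O[C:8](=[CH2:4])[O:1][CH2:7]/[CH:9]=[CH:3]/Cl`

Two bonds carry the step: C4-C3 forms and O1-C7 breaks. In the reactant `C[Si](C)(C)O[C:8](=[CH2:4])[O:1][CH2:7]/[CH:9]=[CH:3]/Cl` the methylene carbon C4 is doubly bonded to C8, and C8 bears two oxygen atoms, one leading to the trimethylsilyl group and one, O1, leading to the allylic carbon C7. C7 is joined to C9, and C9 is doubly bonded to C3, the carbon that holds the chlorine atom. The chain C4, C8, O1, C7, C9, C3 therefore has two ends that can meet. In the product `C[Si](C)(C)O[C:8]([CH2:4][C@@H:3](Cl)[CH:9]=[CH2:7])=[O:1]` the remaining four bonds of that chain have changed their drawn order. C8-O1 rises to a double bond, and C7-C9 rises to a double bond. C4-C8 drops to a single bond, and C9-C3 drops to a single bond. C3 becomes a stereocentre that holds chlorine, the new vinyl group and the methylene carbon next to the silyl ester. At the saddle point the reacting atoms form a ring of six atoms in a chair shape. The saddle point and the minima on both sides were optimised at B3LYP-D3(BJ)/def2-SVP; every other level named below is a single point on those structures. How high is the barrier of this step, and how far does the number differ between the levels applied to it? What does each level give for the reaction energy? A convention comes before any energy: the level is B3LYP-D3(BJ)/def2-SVP in the gas phase and the energies are given in electronic energy, unless something else is named; a barrier is counted from the reactant at its lowest located minimum. For the climb to the chair saddle point, with the saddle point and the minima on both sides kept as optimised at B3LYP-D3(BJ)/def2-SVP, the barrier in electronic energy above the reactant at its lowest located minimum in the gas phase comes to 20.9 kcal/mol at B3LYP-D3(BJ)/def2-SVP, 19.5 kcal/mol at B3LYP-D3(BJ)/def2-TZVP, 25.8 kcal/mol at M06-2X/6-31G(d), 23.8 kcal/mol at PBE0-D3(BJ)/def2-SVP, 22.5 kcal/mol at PBE0-D3(BJ)/def2-TZVP and 25.8 kcal/mol at ωB97M-V/def2-TZVP. The reaction energies are taken next, beginning with the geometry's own level, where the calculation finds a reaction energy in electronic energy between the separate, relaxed molecules of the two sides at B3LYP-D3(BJ)/def2-SVP in the gas phase that comes to -34.0 kcal/mol. The same functional with the other basis set yields a reaction energy in electronic energy between the separate, relaxed molecules of the two sides at B3LYP-D3(BJ)/def2-TZVP//B3LYP-D3(BJ)/def2-SVP in the gas phase that comes to -33.9 kcal/mol. The next level in the series returns a reaction energy in electronic energy between the separate, relaxed molecules of the two sides at M06-2X/6-31G(d)//B3LYP-D3(BJ)/def2-SVP in the gas phase that comes to -34.1 kcal/mol. Then come a reaction energy in electronic energy between the separate, relaxed molecules of the two sides at PBE0-D3(BJ)/def2-SVP//B3LYP-D3(BJ)/def2-SVP in the gas phase that comes to -34.8 kcal/mol and a reaction energy in electronic energy between the separate, relaxed molecules of the two sides at PBE0-D3(BJ)/def2-TZVP//B3LYP-D3(BJ)/def2-SVP in the gas phase that comes to -34.0 kcal/mol. The final level of the series has a reaction energy in electronic energy between the separate, relaxed molecules of the two sides at ωB97M-V/def2-TZVP//B3LYP-D3(BJ)/def2-SVP in the gas phase that comes to -34.9 kcal/mol. The shifts of the barrier are told in the same order of levels. Set against B3LYP-D3(BJ)/def2-SVP, B3LYP-D3(BJ)/def2-TZVP//B3LYP-D3(BJ)/def2-SVP lowers the barrier, counted from the reactant at its lowest located minimum, by 1.4 kcal/mol, both in electronic energy in the gas phase. Set against B3LYP-D3(BJ)/def2-SVP, M06-2X/6-31G(d)//B3LYP-D3(BJ)/def2-SVP raises the barrier, counted from the reactant at its lowest located minimum, by 4.9 kcal/mol, both in electronic energy in the gas phase. Set against B3LYP-D3(BJ)/def2-SVP, PBE0-D3(BJ)/def2-SVP//B3LYP-D3(BJ)/def2-SVP raises the barrier, counted from the reactant at its lowest located minimum, by 2.9 kcal/mol, both in electronic energy in the gas phase. Set against B3LYP-D3(BJ)/def2-SVP, PBE0-D3(BJ)/def2-TZVP//B3LYP-D3(BJ)/def2-SVP raises the barrier, counted from the reactant at its lowest located minimum, by 1.6 kcal/mol, both in electronic energy in the gas phase. Set against B3LYP-D3(BJ)/def2-SVP, ωB97M-V/def2-TZVP//B3LYP-D3(BJ)/def2-SVP raises the barrier, counted from the reactant at its lowest located minimum, by 4.8 kcal/mol, both in electronic energy in the gas phase.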